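The forecaster saw the structures, the bonds that change, the level and the medium. It saw no number from any calculation. I start from the same drawing: `C[C:5](C)(C)[CH2:4][NH:6][O:7][CH:2]=O>>C[C:5](C)(C)[CH:2]=O.[O-:7][NH+:6]=[CH2:4]`.

I read it atom by atom. On the left, the tert-butyl carbon C5 is bonded to the methylene carbon C4. C4 is bonded to N6, N6 carries a hydrogen and is bonded to O7, and O7 is bonded to the formyl carbon C2. On the right, C5 is bonded to C2 in an aldehyde. C4, N6 and O7 form a separate fragment, with a double bond between C4 and N6, a positive nitrogen and a negative oxygen. So C5-C2 forms, while C5-C4 and C2-O7 break. C4-N6 gains double-bond character. At the transition state the reacting atoms form a ring of five atoms: C5, C4, N6, O7 and C2. I commit to that reading.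

Now the forecast. The forecaster pictured a single cyclic shift that would carry C5 from C4 over to C2. It reasoned that a carbon-carbon bond at the tert-butyl carbon would have to break. The forecaster argued that C5 would have to bridge two atoms set apart by the two heteroatoms. It thought the bonding changes would couple only weakly through the nitrogen-oxygen unit. From these features the forecaster inferred a figure for the barrier. The forecaster expected C2-O7 to be stretched at the saddle point, broken but still interacting. It expected C5 to stand between its old and new partners, with C5-C2 still incomplete. The forecaster reasoned that both bonds would show partial progress at the saddle point. It concluded that neither would be complete and that the transition state would be central.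

I leave the forecast there and open the calculation. The level is ωB97M-V/def2-TZVP//B3LYP-D3(BJ)/def2-SVP in the gas phase and the energies are given in electronic energy, unless something else is named; a barrier is counted from the minimum at the reactant end of the path.

How high is the step? Keeping the structures of the saddle point and of the minima on both sides as B3LYP-D3(BJ)/def2-SVP gave them, the barrier in electronic energy above the minimum at the reactant end of the path in the gas phase is 89.2 kcal/mol at B3LYP-D3(BJ)/def2-SVP, 96.2 kcal/mol at M06-2X/def2-TZVP and 97.4 kcal/mol at ωB97M-V/def2-TZVP. The blind forecast of 56.0 kcal/mol for the barrier in electronic energy above the minimum at the reactant end of the path at ωB97M-V/def2-TZVP//B3LYP-D3(BJ)/def2-SVP in the gas phase came out 41.4 kcal/mol too low. Between the two ends of the step I note a reaction energy of 28.3 kcal/mol in electronic energy between the minima at the two ends of the path at ωB97M-V/def2-TZVP//B3LYP-D3(BJ)/def2-SVP in the gas phase.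

Next comes the new carbon-carbon bond. My reference is C5-C2 measuring 1.52 Å at the product end of the path, and beside it I set C5-C2 measuring 2.35 Å at the transition state. The forecast of 2.20 Å for C5-C2 came out 0.15 Å too short, which counts as a hit.

I move to the oxygen side. I read C2-O7 measuring 1.34 Å at the reactant end of the path, then C2-O7 measuring 1.47 Å at the transition state. On that distance, the forecast of 1.90 Å for C2-O7 came out 0.43 Å too long.

Now the bond that C5 leaves. I read C5-C4 measuring 1.55 Å at the reactant end of the path, then C5-C4 measuring 2.62 Å at the transition state. C5-C2 at the transition state, 2.35 Å, is shorter than C5-C4, 2.62 Å.

Lengths alone leave me short of a picture, so I turn to electrons. The bond orders are of Wiberg's kind, in the IAO basis and the charges are IAO charges, at B3LYP-D3(BJ)/def2-SVP. The saddle point carries a C5-C2 bond order of 0.32 at the transition state, a C5-C4 bond order of 0.31 and a C2-O7 bond order of 0.82. Beside them stand a C4-N6 bond order of 1.43 and an N6-O7 bond order of 1.04. For the charges I note C5 with a charge of 0.05 e at the reactant end of the path, then C5 with a charge of -0.06 e at the transition state. At the formyl end I note C2 with a charge of 0.40 e at the reactant end of the path, then C2 with a charge of 0.30 e at the transition state.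

How far has each bond come? C5-C4 has made 68% of its change in bond order. C5-C2 has made 34% of its change in bond order. C2-O7 has made 25% of its change in bond order. Along the path the bonds change in one stage. Along the path C5-C4 changes before C2-O7. The three forming and breaking bonds have made 42% of their change in bond order on average at the transition state. That leaves the position of the saddle point on the path: the blind forecast that the transition state would be central holds: the saddle point is central.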